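The bonds to be made and broken stand in the labelled reaction `Cl[C:4]#[N+:1][O-:3].C[C:9](C(F)(F)F)=[O:7]>>C[C@@:9]1(C(F)(F)F)[O:3][N:1]=[C:4](Cl)[O:7]1`. The step drawn here, read from left to right, is a 1,3-dipolar cycloaddition of a nitrile oxide to a carbonyl group. Two bonds form, C4-O7 and O3-C9, and no pair of atoms bonded on the left is parted on the right. The nitrile oxide `[O-:3][N+:1]#[C:4]Cl` is a chain of three atoms, C4, N1 and O3, with a chlorine atom on C4. C4 is triple-bonded to N1, and N1 is singly bonded to O3; N1 bears a formal positive charge and O3 a formal negative charge. The other molecule, `C[C:9](=[O:7])C(F)(F)F`, is a ketone: the carbonyl carbon C9 carries a methyl group and a trifluoromethyl group and is double-bonded to the carbonyl oxygen O7. The end C4 of the chain forms its new bond to the oxygen of the carbonyl group, and the end O3 forms its new bond to the carbon of that group. C4-N1 drops to a double bond, and O7-C9 drops to a single bond. O3-N1 is drawn as a single bond on both sides. At the saddle point the reacting atoms C4, N1, O3, C9 and O7 form a ring of five atoms. The product `C[C@@:9]1(C(F)(F)F)[O:3][N:1]=[C:4](Cl)[O:7]1` holds a new five-membered ring, free of formal charges, in which C9 bears both ring oxygens, O3 and O7, beside its methyl and trifluoromethyl groups and is drawn with one configuration, while C4 bears chlorine. The geometries come from B3LYP-D3(BJ)/def2-SVP; the barriers, electronic energies in the gas phase, count from the separated molecules. At M06-2X/def2-TZVP this step's barrier is 10.0 kcal/mol, at ωB97M-V/def2-TZVP 6.6 kcal/mol: a move by -3.4 kcal/mol. In its class, 47 steps computed alike, the same change comes to -3.3 kcal/mol in the median and to between -3.7 kcal/mol and -2.6 kcal/mol in eight of ten: this step lies inside that span. What to allow for on a next step of this class computed alike: 0.7 kcal/mol around the barrier at M06-2X/def2-TZVP with the class's median added, as in eight of ten or more of these steps. For this step too the sum came within the allowance: 6.7 kcal/mol, 0.1 kcal/mol from its barrier at ωB97M-V/def2-TZVP; taken as it is, the barrier at M06-2X/def2-TZVP misses that at ωB97M-V/def2-TZVP by 3.4 kcal/mol; this step is itself among the 47 steps counted.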